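One group changes between these two reactions, and nothing else does. Here is the oxazol-2-yl member as drawn: `FC(F)(F)[C:1]1=[CH:4][C@H:7](c2ncco2)[O:3]1>>FC(F)(F)[C:1](/[CH:4]=[CH:7]/c1ncco1)=[O:3]`. Here is the trimethylsilyl member: `C[Si](C)(C)[C@H:7]1[CH:4]=[C:1](C(F)(F)F)[O:3]1>>C[Si](C)(C)/[CH:7]=[CH:4]/[C:1](C(F)(F)F)=[O:3]`.

What do you see in both reactants? Each holds a four-membered ring with one oxygen and one carbon-carbon double bond. Its atoms are C1, C4, C7 and O3, and C1 carries a trifluoromethyl group. Now read across the arrow. O3-C7 breaks and the ring opens. O3-C1 rises to a double bond, C4-C7 rises to a double bond, and C1-C4 drops to a single bond.

Where does the varied group sit? On C7, one end of the bond that breaks. That leaves you with two questions. How high is the barrier to opening in each member? And what does each transition state look like around C7?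

Take the energies up front. Throughout, energies are given in electronic energy at ωB97M-V/def2-TZVP//B3LYP-D3(BJ)/def2-SVP in the gas phase, unless something else is named, and a barrier is counted from the reactant at its lowest located minimum. For the barrier itself, going from the trimethylsilyl member to the oxazol-2-yl member lowers the barrier in electronic energy above the reactant at its lowest located minimum at ωB97M-V/def2-TZVP//B3LYP-D3(BJ)/def2-SVP in the gas phase by 6.1 kcal/mol, from 28.3 kcal/mol to 22.2 kcal/mol.

Now look at each member's transition state. One convention comes before any charge: bond orders are Wiberg bond orders in the IAO basis and charges are IAO charges, at B3LYP-D3(BJ)/def2-SVP. Start with the bond that breaks, at the carbon bearing the changed group. How long has it become? O3-C7 at the transition state of the oxazol-2-yl member, 1.97 Å, is shorter than that bond at the transition state of the trimethylsilyl member, 2.02 Å. What charge sits on that carbon? The charge on C7 at the transition state of the oxazol-2-yl member, 0.06 e, is more positive than that at the transition state of the trimethylsilyl member, -0.16 e. Now go to the other end of the breaking bond. The charge on O3 at the transition state of the trimethylsilyl member, -0.43 e, and that at the transition state of the oxazol-2-yl member, -0.42 e, are about the same.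

Where do the two saddle points lie along the path? The transition state is central in both members. And where does the step end? The reaction energy in electronic energy between the separate, relaxed molecules of the two sides at ωB97M-V/def2-TZVP//B3LYP-D3(BJ)/def2-SVP in the gas phase for the trimethylsilyl member, -25.1 kcal/mol, is higher than that for the oxazol-2-yl member, -28.9 kcal/mol.

One further pair of barriers closes the case: the barrier in electronic energy above the reactant at its lowest located minimum at B3LYP-D3(BJ)/def2-SVP in the gas phase for the trimethylsilyl member, 25.5 kcal/mol, is higher than that for the oxazol-2-yl member, 16.6 kcal/mol.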